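I look at the drawing first. The step is `N#CC[C:3](=[O:8])/[CH:5]=[CH:6]\[O:4][SiH3:7]>>N#CC/[C:3]([O:8][SiH3:7])=[CH:5]/[CH:6]=[O:4]`. On the left, C3 carries O8 as a carbonyl oxygen. C3 also carries a methylene group, and that methylene carries the cyano group. C5 stands next to C3 and is double-bonded to C6. C6 carries O4, and O4 carries the silyl group with Si7. So the chain O8, C3, C5, C6, O4 links the two oxygens. On the right, Si7 sits on O8, and O4 is a carbonyl oxygen on C6. The cyano group stays where it was.

I fix the bookkeeping now. O8-Si7 forms. O4-Si7 breaks. C3-C5 rises to a double bond, and so does C6-O4. O8-C3 drops to a single bond, and so does C5-C6. As drawn, from left to right, this step is a 1,5-shift of a silyl group between the two oxygens of a silyl enol ether of a 1,3-dicarbonyl compound.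

What would one expect from these structures alone? The forecaster reasoned that the cis double bond would hold O4 and O8 close. It pictured silicon bridged between the two oxygens at a single transition state. The forecaster reasoned that silicon would accept a fifth ligand readily, so the path should run in one stage. It reasoned that neither oxygen would stand apart enough for one bond event to run ahead, so the two bond changes should go together. The forecaster judged the two ends of the step to be very similar, so the transition state should sit near the middle of the path. The forecaster expected silyl transfer between oxygens to be facile, and it guessed a figure for the barrier.

Now I need the ground rules for the numbers. What follows is electronic energy at B3LYP-D3(BJ)/def2-SVP in the gas phase wherever nothing else is named, with each barrier counted from the minimum at the reactant end of the path. By bond order is meant the Wiberg bond order in the IAO basis, by charge the IAO charge.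

I start at the two bonds on Si7, O8-Si7 and O4-Si7. 2% into the stretch of the path in which the bonds change, the electronic energy at B3LYP-D3(BJ)/def2-SVP in the gas phase stands at 0.5 kcal/mol above the minimum at the reactant end of the path; O8-Si7 is 2.42 Å long (bond order 0.14), O4-Si7 is 1.74 Å long (0.68).

Where does the transition state lie? The transition state lies at 55% of the stretch of the path in which the bonds change. The blind forecast that the transition state would be central holds: judged by how far the bond changes have come at the transition state, 51% on average (under 40% early, over 60% late), the transition state is central; the per cent of the stretch says where it lies on the way, which is another measure.

How high is it? The calculation arrives at a barrier of 6.6 kcal/mol in electronic energy above the minimum at the reactant end of the path at ωB97M-V/def2-TZVP//B3LYP-D3(BJ)/def2-SVP in the gas phase. Beside it stands a barrier of 6.9 kcal/mol in electronic energy above the minimum at the reactant end of the path at B3LYP-D3(BJ)/def2-SVP in the gas phase. The blind forecast of 20.0 kcal/mol for the barrier in electronic energy above the minimum at the reactant end of the path at B3LYP-D3(BJ)/def2-SVP in the gas phase lies 13.1 kcal/mol over the calculated value.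

Do O8-Si7 and O4-Si7 change in concert or in sequence? O8-Si7 is half changed at 47% of the stretch of the path in which the bonds change, and O4-Si7 is half changed at 62% of that stretch. The blind forecast that the two bonds would change together along the path has the numbers leaning against it: they put O8-Si7 ahead, though not by enough on every measure for a firm call.

On the shape of the path, the forecast that the path would run in one stage holds: the path has a single stage.

I return to Si7 and its two oxygens. 75% into the stretch of the path in which the bonds change, the electronic energy at B3LYP-D3(BJ)/def2-SVP in the gas phase stands at 3.9 kcal/mol above the minimum at the reactant end of the path; O8-Si7 is 1.82 Å long (bond order 0.59), O4-Si7 is 2.05 Å long (0.32). The point at 75% of that stretch is not the path's end: its energy stands 2.6 kcal/mol above the minimum at the product end of the path. The path closes with a reaction energy in electronic energy between the minima at the two ends of the path at B3LYP-D3(BJ)/def2-SVP in the gas phase that comes to 1.3 kcal/mol.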